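`C[N+:2](=[CH2:6])[N-:3]C(=O)c1ccccc1.C[C:4]#[CH:8]>>C[N:2]1[CH2:6][C:4](C)=[CH:8][N:3]1C(=O)c1ccccc1`

`C[N+:2](=[CH2:6])[N-:3]C(=O)c1ccccc1.FC(F)(F)[C:4]#[CH:8]>>C[N:2]1[CH2:6][C:4](C(F)(F)F)=[CH:8][N:3]1C(=O)c1ccccc1`

As drawn, from left to right, either reaction is a 1,3-dipolar cycloaddition of an azomethine imine to an alkyne.

In both the methyl member and the trifluoromethyl member the same azomethine imine reacts, and every atom of it is carried into the product. Its three-atom unit runs from the methylene carbon C6 through N2, which bears a methyl group and the formal positive charge, to N3, which bears a benzoyl group and the formal negative charge. The partner in each member is a terminal alkyne, with C8 carrying the hydrogen and C4 carrying the substituent. In each member two bonds form: C6-C4 joins the methylene end of the azomethine imine to the substituted alkyne carbon, and N3-C8 joins the negatively charged nitrogen to the alkyne carbon that bears hydrogen. C6-N2, drawn double in the azomethine imine, drops to a single bond, and C4-C8, drawn triple in the alkyne, is drawn double in the product. The one group that differs is the substituent on C4: methyl in the methyl member, trifluoromethyl in the trifluoromethyl member. It sits directly on a reacting atom, one that gains a bond to C6. Each product has a five-membered ring containing two adjacent nitrogen atoms and one carbon-carbon double bond. Around that ring the atoms run N2, C6, C4, C8, N3, which places the varied group on a doubly bonded ring carbon next to the ring methylene, while C8 is attached to the benzoylated nitrogen.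

At 1.0 kcal/mol or less a gap counts as too close to call; the kind of energy and the level stay the same throughout: electronic energy, at B3LYP-D3(BJ)/def2-SVP; the geometries come from the gas phase for both media; either member's barrier starts from the separated molecules. The barriers in the gas phase are 10.0 kcal/mol for the methyl member and 2.0 kcal/mol for the trifluoromethyl member; between the two lies a gap of 8.0 kcal/mol, the trifluoromethyl member being the lower. In a conductor-like polarizable continuum model of acetonitrile, the methyl member has a barrier of 13.0 kcal/mol and the trifluoromethyl member one of 5.3 kcal/mol; the trifluoromethyl member's is the lower by 7.7 kcal/mol. The methyl member's barrier moves by +3.0 kcal/mol from the gas phase to the conductor-like model of acetonitrile, the trifluoromethyl member's by +3.3 kcal/mol; taken as the trifluoromethyl member's barrier less the methyl member's, the gap is -8.0 kcal/mol in the gas phase and -7.7 kcal/mol in the conductor-like model of acetonitrile, a move of 0.3 kcal/mol. With 57 pairs of 70 reactions of this class counted, the median size of a barrier's move is 2.3 kcal/mol, that of a gap's move 0.5 kcal/mol; 0.9 kcal/mol or less holds for eight of ten gaps; 42 of the pairs have a gap that is called in the gas phase: in the conductor-like model of acetonitrile the order is kept in 36 of these, turned round in none and too close to call in 6; this pair is one of those counted. With a further pair of the class in view, the gap in the gas phase carries over to the conductor-like model of acetonitrile as it is, within 0.9 kcal/mol in eight cases of ten; a single barrier is another matter: its median move, 2.3 kcal/mol, is at least twice the gap's, 0.5 kcal/mol; the 0.9 kcal/mol comes from the spread of the gaps' moves and holds nothing of the error of the continuum model. Here the gap moves by 0.3 kcal/mol and so lies within the 0.9 kcal/mol that eight of ten keep; the trifluoromethyl member has the lower barrier in the gas phase and in the conductor-like model of acetonitrile alike: the order holds.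

How often such an estimate holds was counted on some computed cases of the class; for further cases it may hold less often.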